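`[CoH:5]<-1(<-[C-]#[O+])(<-[CH2:4]=[CH:3]1C[C@H]1OC(=O)[C@H]([C@@H]1CC=C)Sc1ccccc1)(<-[C-]#[O+])<-[C-:1]#[O+]`

The organic partner is a lactone ring, held on Co5 through the end alkene C3-C4 of an allyl arm. That arm hangs by a single methylene from the ring carbon bonded to the ring oxygen. Next to the lactone carbonyl sits a ring carbon with a phenylthio group, and its neighbour carries another allyl group, whose alkene stays off the metal in the drawing. The step reads: `[CoH:5]<-1(<-[C-]#[O+])(<-[CH2:4]=[CH:3]1C[C@H]1OC(=O)[C@H]([C@@H]1CC=C)Sc1ccccc1)(<-[C-]#[O+])<-[C-:1]#[O+]>>[Co:5]([CH2:4][CH2:3]C[C@@H]1[C@H]([C@@H](C(O1)=O)Sc1ccccc1)CC=C)(<-[C-]#[O+])(<-[C-:1]#[O+])<-[C-]#[O+]`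

The drawing shows an insertion of an alkene into a cobalt-hydrogen bond that gives the linear alkyl. What else is on the metal? The ligands on Co5 at the start include three carbon monoxide ligands. H5 sits on Co5 as well, and C1 is the carbon of one of those ligands. Arrows in the drawing mark ligand atoms that lend electrons to the metal, and neighbouring carbons with arrows are held side-on as one unit. At the end of the step, C4 is bonded to Co5, C3 carries the former H5, and the organic partner hangs from the metal as an alkyl chain. C3-H5 forms, and Co5-H5 and Co5-C3 pass into an agostic contact. The geometries and energies were obtained with OrbMol v2, a neural network potential; OrbMol v2 was fitted to ωB97M-V/def2-TZVPD, and a small network taught at this level on similar steps corrected energies and geometries alike.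

Now for what the drawing leaves open. How does the alkene sit against H5 at the start? The alkene starts lined up with the bond from Co5 to H5. Where does C1 stand relative to H5? On Co5, C1 starts opposite H5, and at the end it stands beside H5. Does the metal keep any hold on the new carbon-hydrogen bond? Though it is not drawn, at the end H5 and C3 are still held by Co5, an agostic contact. Which spin state applies? All three points were calculated with paired spins, as a singlet. How many ligand arrangements went in? One arrangement of the ligands was computed. And what about the rest of the molecule, with its other allyl group and its sulfur? No other reactive group of the molecule was tested. This is one step of the cycle, from a complex treated as already formed.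

On to the shape, point by point, beginning with the old alkene. C3-C4 is 1.36 Å in the reactant form, 1.40 Å at the saddle and 1.50 Å in the product form. Next comes the hydrogen on its way across. Co5-H5 goes from 1.48 Å in the reactant form to 1.49 Å at the saddle and to 1.73 Å in the product form. At the transition state C3-H5 is 1.63 Å, in the product form 1.17 Å. Then the metal and the alkene carbons. Co5-C3 moves from 2.23 Å through 2.14 Å at the saddle to 2.22 Å. Co5-C4 is 2.08 Å in the transition structure and 1.96 Å in the product form. For a ligand outside the moving part, take C1. Co5-C1 is 1.80 Å in the reactant form, 1.78 Å at the saddle point and 1.78 Å in the product form. Co5, H5, C3 and C4 form the loop in which the atoms shift. At the transition state the angle C4-Co5-H5 comes to 88°, and the angle Co5-H5-C3 measures 86° at the transition state.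

Energies last. Counting starts at the first minimum, in gas-phase electronic energy. From there the step crosses a 2.0 kcal/mol barrier. The path began from one initial conformer. The second minimum sits 5.9 kcal/mol below the first. What do these energies leave aside? Zero-point energy is missing from the electronic energies, while a hydrogen moves in this step. How much weight can the barrier carry? One barrier of the step, forward or back, is near the method's error. The calculation did not choose which carbon ends on cobalt; the drawing set it.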